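`CC(=O)N(C)[C:5]1=[CH:9][CH2:4][C:3](=O)[O:8][CH2:2]1>>CC(=O)N(C)[C:5]([CH:9]=[CH2:4])=[CH2:2].O=[C:3]=[O:8]`

`O=[C:3]1[CH2:4][CH:9]=[C:5](C(F)(F)F)[CH2:2][O:8]1>>O=[C:3]=[O:8].FC(F)(F)[C:5]([CH:9]=[CH2:4])=[CH2:2]`

The two reactions drawn here belong to one class: read from left to right, each is a retro-hetero-Diels-Alder loss of carbon dioxide from a 3,6-dihydro-2-pyranone to a diene.

The one change between the two structures is the group on C5: the acetyl(methyl)amino member has an amide nitrogen bonded there, carrying a methyl and an acetyl group, and the trifluoromethyl member has a carbon bearing three fluorines. Each reactant is a six-membered cyclic ester. Walking round the ring from the carbonyl carbon C3, you pass the ring oxygen O8, the methylene C2, the substituted alkene carbon C5, the alkene carbon C9 and the methylene C4, which closes back onto C3. Two bonds break in both reactions: C4-C3 and C2-O8. No pair of separate atoms gets joined. The remaining changes are in bond order. C9-C5 drops to a single bond. C4-C9 rises to a double bond, C5-C2 rises to a double bond, and O8-C3 rises to a double bond. The group is on neither broken bond. C5 keeps its three neighbours, and it stands next to C2, the carbon that loses O8. The products are carbon dioxide, built from C3, O8 and the carbonyl oxygen, and a diene running C2, C5, C9, C4, with the group on the inner carbon C5.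

The geometries come from B3LYP-D3(BJ)/def2-SVP for both levels; which barrier is the lower is said only for gaps over 1.0 kcal/mol; the zero of both barriers is the reactant at its lowest located minimum; electronic energy and the gas phase hold for every barrier here.

The barriers at B3LYP-D3(BJ)/def2-SVP are 42.2 kcal/mol for the acetyl(methyl)amino member and 42.2 kcal/mol for the trifluoromethyl member: the two are the same to the tenth, too close to call.

For the acetyl(methyl)amino member the barrier at ωB97M-V/def2-TZVP is 48.1 kcal/mol, for the trifluoromethyl member it is 46.9 kcal/mol; the trifluoromethyl member's is the lower by 1.2 kcal/mol.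

Set against B3LYP-D3(BJ)/def2-SVP, ωB97M-V/def2-TZVP moves the acetyl(methyl)amino member's barrier by +5.9 kcal/mol and the trifluoromethyl member's by +4.7 kcal/mol: the gap (the trifluoromethyl member's barrier less the acetyl(methyl)amino member's) goes from 0.0 kcal/mol to -1.2 kcal/mol and so moves by 1.2 kcal/mol.

With 387 pairs of 306 reactions of this class counted, a single barrier moves by a median of 5.7 kcal/mol, the gap of a pair by a median of 0.6 kcal/mol, signs left aside; eight of ten gaps keep within 1.3 kcal/mol; the order that is called at B3LYP-D3(BJ)/def2-SVP, in 267 pairs, stands at ωB97M-V/def2-TZVP in 226, is turned round in none and is too close to call in 41; the count holds this pair too.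

As for a further pair of this class, the estimate of the gap at ωB97M-V/def2-TZVP is the gap at B3LYP-D3(BJ)/def2-SVP, to within 1.3 kcal/mol in eight cases of ten; against a gap's 0.6 kcal/mol, a barrier's own median move is 5.7 kcal/mol: twice as much or more; these numbers leave aside how near either level comes to the truth.

The gap of this pair moves by 1.2 kcal/mol, which lies within the 1.3 kcal/mol of eight in ten; too close to call at B3LYP-D3(BJ)/def2-SVP, the pair's order is called at ωB97M-V/def2-TZVP: the trifluoromethyl member has the lower barrier.

How often such an estimate holds was counted on some computed cases of the class; for further cases it may hold less often.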